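What was the forecaster's first thought on seeing `O=[S@@:1]1[CH2:4][C:9](c2ccc(F)cc2)=[CH:2][CH2:3][O:5]1>>O=[S:1]=[O:5].Fc1ccc([C:9](=[CH2:4])[CH:2]=[CH2:3])cc1`? The forecaster pictured a single pericyclic event that would open the ring in one go.

Before we follow that thought, read the drawing with me. The ring holds six atoms: S1, C4, C9, C2, C3 and O5. C9 carries the fluorophenyl group, and S1 carries a second oxygen outside the ring. C4-S1 and C3-O5 break. C4-C9 and C2-C3 each rise to a double bond, O5-S1 rises to a double bond, and C9-C2 drops to a single bond. You end with two molecules, sulfur dioxide and a diene that keeps the aryl group on C9. The step drawn here, read from left to right, is a retro-hetero-Diels-Alder loss of sulfur dioxide from a sultine to a diene.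

What could somebody with only these structures say about the cost? The forecaster expected the aryl group on C9 to lower the barrier somewhat, since it would conjugate with the forming diene. The forecaster reasoned that sulfur would be a good leaving partner and that O5 would be a competent leaving group at carbon. It concluded that both cleavages should be easy.

How would you share out the stretching between the two bonds? The forecaster reasoned that the carbon-sulfur bond would be the longer and weaker one, so it expected C4-S1 to stretch more in absolute terms than C3-O5. Both bonds should be well on their way at the transition state.

And where should that transition state stand on the path? The forecaster reasoned that the new carbon-carbon pi bonds and the sulfur-oxygen double bond would compensate for the breaking bonds. It judged that the fragmentation should be close to thermoneutral, so the transition state should be central. On that reasoning the forecaster would name one barrier and one distance for each of the two breaking bonds.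

Now open the calculation. What follows is electronic energy with zero-point energy at ωB97M-V/def2-TZVP on geometries from B3LYP-D3(BJ)/def2-SVP in the gas phase wherever nothing else is named, with each barrier counted from the minimum at the reactant end of the path. How high is the climb? The calculation gives a 21.2 kcal/mol barrier in electronic energy with zero-point energy above the minimum at the reactant end of the path at ωB97M-V/def2-TZVP//B3LYP-D3(BJ)/def2-SVP in the gas phase. The blind forecast of 27.0 kcal/mol for the barrier in electronic energy with zero-point energy above the minimum at the reactant end of the path at ωB97M-V/def2-TZVP//B3LYP-D3(BJ)/def2-SVP in the gas phase was 5.8 kcal/mol too high.

What about the path itself? The path runs in one stage. The saddle point on that path carries a single imaginary frequency of 360i cm-1. Of the stretching of the two breaking bonds in the imaginary mode, C3-O5 makes up 77%.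

Now take the two distances one at a time. For the bond to sulfur, the path opens with C4-S1 measuring 1.85 Å at the reactant end of the path and arrives at C4-S1 measuring 2.20 Å at the transition state. The forecast of 2.45 Å for C4-S1 was 0.25 Å too long.

Turn to the bond to the ring oxygen. Here you begin with C3-O5 measuring 1.43 Å at the reactant end of the path and arrive at C3-O5 measuring 2.02 Å at the transition state. The forecast of 1.98 Å for C3-O5 was 0.04 Å too short, which counts as a hit. The guess that C4-S1 would stretch more than C3-O5 does not hold: C3-O5 has lengthened more at the transition state.

Distances are one ruler, and bond orders are another. By bond order is meant the Wiberg bond order in the IAO basis, by charge the IAO charge, at B3LYP-D3(BJ)/def2-SVP. The breaking pair stands at a bond order of 0.46 for C4-S1 at the transition state and a bond order of 0.36 for C3-O5. C4-S1 has covered 51% of the way to its product bond order, and C3-O5 has covered 63% of the way to its product bond order. The two breaking bonds have made 57% of their change in bond order on average.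

What of the rest of the ring? Along the carbon chain you find a bond order of 1.31 for C4-C9, a bond order of 1.39 for C9-C2 and a bond order of 1.46 for C2-C3. Between sulfur and its ring oxygen stands a bond order of 1.11 for O5-S1.

As to the look of the transition state, the blind forecast that the transition state would be central holds: the saddle point is central.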